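Bonds to sort out, by label, in `O=[C:3]1[CH:2]=[CH:6][C@@:7]1(F)Cc1ccccc1>>O=[C:3]=[CH:2]/[CH:6]=[C:7](/F)Cc1ccccc1`: C3-C7, C3-C2, C6-C7 and C2-C6. The step drawn here, read from left to right, is an electrocyclic ring opening of a cyclobutenone to a vinylketene.

Note to self, left side first. The reactant is a four-membered carbocycle holding a ketone and one ring double bond. C3 is the carbonyl carbon, bonded to C2 and to C7. C2 and C6 each carry one hydrogen and share the ring double bond. C7 is the stereocentre of the molecule and carries a fluorine and a benzyl group.

Right side: the four-membered ring is gone and the product is an open chain. The oxygen, C3 and C2 make up the cumulated ketene unit, C2 is singly bonded to C6, and C6 is double-bonded to C7. C7 is now an alkene carbon and no longer a stereocentre. The fluorine on it is drawn trans to C2 across that double bond, which puts the benzyl group on the C2 side.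

Bond by bond: C3-C7 breaks, and it is the one bond lost outright. C3-C2 rises to a double bond. C6-C7 rises to a double bond. C2-C6 drops to a single bond. No new pair of atoms gets joined.

Both levels are run on one set of geometries, from B3LYP-D3(BJ)/def2-SVP; electronic energies in the gas phase are used throughout; a reaction energy is the difference between the reactant and the product, each at its lowest located minimum. At B3LYP-D3(BJ)/def2-SVP this step's reaction energy is -5.6 kcal/mol; at ωB97M-V/def2-TZVP it is -1.0 kcal/mol, a shift of +4.6 kcal/mol. Among the 919 steps counted for this class, the shift has its median at +2.6 kcal/mol; +1.2 kcal/mol to +4.1 kcal/mol holds eight of ten; this step is among those counted and lies over that span. With a further step of this class in hand, its reaction energy at B3LYP-D3(BJ)/def2-SVP plus 2.6 kcal/mol stands for the one at ωB97M-V/def2-TZVP, with a margin of 1.5 kcal/mol, that span's farthest reach from its median; it is the shift's spread that the margin measures: how near either level comes to the true value is another matter. For this step the rule yields -5.6 kcal/mol plus 2.6 kcal/mol, that is -3.0 kcal/mol; the value computed at ωB97M-V/def2-TZVP is -1.0 kcal/mol, a gap of 2.0 kcal/mol, outside the margin.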